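In `C=[C:4](O)[C:7](N)(O)[C-:3]=[NH2+:1]` the carbon C7 carries four different neighbours: an amino group, a hydroxyl group, the vinylic carbon C4 and the carbon C3. C4 itself bears a hydroxyl group and a terminal methylene end. C3 is drawn with a negative formal charge and a double bond to N1, which carries two hydrogens and the positive formal charge.

What has to change to reach `C=[C:4](O)/[C:3]([NH2:1])=[C:7](\N)O`? C4, with its hydroxyl group and methylene end, leaves C7 and arrives on the neighbouring C3. So C7-C4 breaks and C3-C4 forms. As drawn, C3-N1 drops to a single bond and C7-C3 rises to a double bond, and both formal charges are gone in the product.

What shape does the saddle point take? The migrating carbon is held between its old and its new partner, so at the saddle point the reacting atoms C3, C4 and C7 form a ring of three atoms. The saddle point and the minima on both sides of it were optimised at B3LYP-D3(BJ)/def2-SVP in the gas phase.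

How high is the climb for this shift, and how much energy does the step set free? One convention comes before the numbers: unless something else is named, an energy here is an electronic energy at B3LYP-D3(BJ)/def2-SVP in the gas phase, and a barrier is counted from the minimum at the reactant end of the path. For the migration the calculation gives a barrier in electronic energy above the minimum at the reactant end of the path at B3LYP-D3(BJ)/def2-SVP in the gas phase that comes to 26.3 kcal/mol. For the whole step it gives a -48.0 kcal/mol reaction energy in electronic energy between the minima at the two ends of the path at B3LYP-D3(BJ)/def2-SVP in the gas phase.

What remains when the dispersion term is left out? The calculation then gives a barrier in electronic energy above the minimum at the reactant end of the path at B3LYP/def2-SVP//B3LYP-D3(BJ)/def2-SVP in the gas phase that comes to 26.0 kcal/mol, along with a -48.1 kcal/mol reaction energy in electronic energy between the minima at the two ends of the path at B3LYP/def2-SVP//B3LYP-D3(BJ)/def2-SVP in the gas phase. According to the calculation, at B3LYP-D3(BJ)/def2-SVP, in electronic energy, the D3(BJ) dispersion term moves the barrier, counted from the minimum at the reactant end of the path, by 0.2 kcal/mol, which counts as about the same.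

What does the third level make of the same step? Here the calculation gives a barrier in electronic energy above the minimum at the reactant end of the path at ωB97M-V/def2-TZVP//B3LYP-D3(BJ)/def2-SVP in the gas phase that comes to 30.2 kcal/mol, and beside it a -41.4 kcal/mol reaction energy in electronic energy between the minima at the two ends of the path at ωB97M-V/def2-TZVP//B3LYP-D3(BJ)/def2-SVP in the gas phase. How does this barrier stand against that of the geometry's own level? By the calculation, set against B3LYP-D3(BJ)/def2-SVP, ωB97M-V/def2-TZVP//B3LYP-D3(BJ)/def2-SVP raises the barrier, counted from the minimum at the reactant end of the path, by 3.9 kcal/mol, both in electronic energy in the gas phase.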